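`C[N+:5](C)([CH2:9][CH:8]=[CH2:2])[CH-:3][c:7]1cc(F)cc(F)c1>>C[N:5](C)[C@H:3]([CH2:2][CH:8]=[CH2:9])[c:7]1cc(F)cc(F)c1`

`C[N+:5](C)([CH2:9][CH:8]=[CH2:2])[CH-:3][c:7]1ccccn1>>C[N:5](C)[C@@H:3]([CH2:2][CH:8]=[CH2:9])[c:7]1ccccn1`

One class holds both reactions shown: taken from left to right as drawn, either one is a [2,3]-sigmatropic rearrangement of an allylic sulfonium or ammonium ylide.

The 3,5-difluorophenyl member and the 2-pyridyl member have the same ammonium ylide core on the left-hand side. N5 bears a formal positive charge, two methyl groups, the carbon C3 and an allyl chain. The atoms of that chain, counted from nitrogen, are C9, C8 and C2, with the double bond between C8 and C2. C3 bears a formal negative charge, one hydrogen and a ring group.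

The right-hand side of each reaction is an uncharged tertiary amine. N5 is now bonded to the two methyl groups and C3 alone. C3 carries an allyl chain whose atoms, counted from C3, are C2, C8 and C9.

The bond changes are the same in both reactions. C2-C3 is the new bond, and C9-N5 is lost. C2-C8 drops to a single bond, and C8-C9 rises to a double bond.

The one group that is changed is the ring group, and it stands on C3 on both sides, directly on an atom whose bonds change. Its ring carbon bonded to C3 is C7. In the 3,5-difluorophenyl member, the group is a phenyl ring with two fluorine atoms, each on a carbon two ring bonds from C7. In the 2-pyridyl member, the group is a pyridine ring whose nitrogen is bonded directly to C7.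

Reaction energies are ranked with their signs, the more negative being the lower, and not ranked at 1.0 kcal/mol or less apart; one definition serves both members: right-hand side less left-hand side, taken between the reactant and the product, each at its lowest located minimum; the reaction energies compared are electronic ones, from the single level B3LYP-D3(BJ)/def2-SVP; structures are not part of the comparison: reactants and products are the gas-phase ones in both media.

In the gas phase the 3,5-difluorophenyl member shows a reaction energy of -51.3 kcal/mol, the 2-pyridyl member one of -42.2 kcal/mol; the 3,5-difluorophenyl member's reaction energy is the lower of the two, by 9.1 kcal/mol.

In a conductor-like polarizable continuum model of toluene, -47.3 kcal/mol is computed as the reaction energy of the 3,5-difluorophenyl member, -39.8 kcal/mol as that of the 2-pyridyl member: the 3,5-difluorophenyl member is lower in reaction energy by 7.5 kcal/mol.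

The difference, the 2-pyridyl member's reaction energy less the 3,5-difluorophenyl member's, is itself a reaction energy: that of a formal exchange, the 2-pyridyl member's reaction run forwards and the 3,5-difluorophenyl member's run backwards.

The shifts from the gas phase to the conductor-like model of toluene are +4.0 kcal/mol (the 3,5-difluorophenyl member) and +2.4 kcal/mol (the 2-pyridyl member); the difference between the two changes by 1.6 kcal/mol, from +9.1 kcal/mol to +7.5 kcal/mol.

From 41 reactions of this class 32 pairs were formed and counted: a pair's difference changes by a median of 0.3 kcal/mol, against 0.7 kcal/mol for a reaction energy alone, both as sizes; in eight pairs out of ten the change is 1.4 kcal/mol or less; of 12 pairs with a lower member in the gas phase, that member is still the lower in the conductor-like model of toluene in 12, the other one in none, and the call is too close in none; this pair was itself counted for the class.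

For one more pair from the class, the difference in the gas phase serves as the estimate in the conductor-like model of toluene, to within 1.4 kcal/mol eight times out of ten; in 12 of the 12 ranked pairs the lower member stays the same; for a single reaction energy the median shift is 0.7 kcal/mol: at least twice a difference's 0.3 kcal/mol; what is measured is the change of medium, not the error of the continuum model.

Carried over unchanged, this pair's difference would be off by 1.6 kcal/mol, outside the 1.4 kcal/mol allowed; the 3,5-difluorophenyl member stays the lower member, in the gas phase and in the conductor-like model of toluene.

How often such an estimate holds was counted on some computed cases of the class; for further cases it may hold less often.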